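`C[c:6]1[n:7][n:2][cH:3][n:5][n:8]1.CN(C)C(=O)[C:11](C)=[CH2:4]>>CN(C)C(=O)[C@@:11]1(C)[C@@H:3]2[N:2]=[N:7][C@@:6](C)([N:8]=[N:5]2)[CH2:4]1`

`C[c:6]1[n:7][n:2][cH:3][n:5][n:8]1.C[C:11](C)=[CH2:4]>>C[C@:6]12[N:7]=[N:2][C@H:3]([N:5]=[N:8]1)[C:11](C)(C)[CH2:4]2`

Taken from left to right as drawn, each of the two reactions is a Diels-Alder reaction of an azine with an alkene or allene.

The dimethylcarbamoyl member and the methyl member have the same molecule on the left-hand side, `C[c:6]1[n:7][n:2][cH:3][n:5][n:8]1`: a six-membered ring of C6, N7, N2, C3, N5 and N8, with a methyl group on C6 and a hydrogen on C3. Beside it stands an alkene whose double bond C4-C11 joins a methylene end, C4, to C11, which carries a methyl group and the group that varies. The right-hand side of each reaction is a single bridged molecule: C3 and C6 are linked through N2 and N7, through N5 and N8, and through C11 and C4. Two bonds form in both members, C6-C4 and C3-C11. No pair of bonded atoms comes apart. C4-C11 drops to a single bond, as do C6-N7, C6-N8, N5-C3 and N2-C3, and N7-N2 and N8-N5 each rise to a double bond. The one group changed from one member to the other stands on C11: in the dimethylcarbamoyl member it is a dimethylcarbamoyl group, a carbonyl carbon bearing oxygen and a dimethylamino nitrogen, and in the methyl member it is a methyl group. On the left-hand side this group sits on C11, an atom of the double bond C4-C11. On the right-hand side it sits on C11 again, which is there bonded to C3 and C4, so on both sides it stands directly on an atom whose bonds change.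

The structures of reactants and products were optimised once, at B3LYP-D3(BJ)/def2-SVP, and both levels use them; one definition serves both members: right-hand side less left-hand side, taken between the separate, relaxed molecules of the two sides; a difference of 1.0 kcal/mol or less is too close to call; above that, the lower reaction energy is the more negative or less positive one; only the level changes; the reaction energies stay electronic and in the gas phase.

At M06-2X/def2-TZVP the dimethylcarbamoyl member shows a reaction energy of -17.5 kcal/mol, the methyl member one of -22.1 kcal/mol; the methyl member's reaction energy is the lower of the two, by 4.6 kcal/mol.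

For the reaction energy at ωB97M-V/def2-TZVP the calculation returns -20.9 kcal/mol for the dimethylcarbamoyl member and -24.7 kcal/mol for the methyl member, so that the methyl member lies 3.8 kcal/mol lower.

On paper, the methyl member's reaction forwards and the dimethylcarbamoyl member's backwards add up to an exchange, whose energy is the methyl member's reaction energy less the dimethylcarbamoyl member's.

On going from M06-2X/def2-TZVP to ωB97M-V/def2-TZVP the reaction energy of the dimethylcarbamoyl member shifts by -3.4 kcal/mol, the one of the methyl member by -2.6 kcal/mol; the difference between the two changes by 0.8 kcal/mol, from -4.6 kcal/mol to -3.8 kcal/mol.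

The count for this class covers 319 pairs built from 277 reactions: 0.3 kcal/mol is the median size of a difference's change, 2.9 kcal/mol that of a reaction energy's shift; in eight pairs out of ten the change is 0.7 kcal/mol or less; 234 pairs can be ranked at M06-2X/def2-TZVP, and at ωB97M-V/def2-TZVP the ranking is unchanged in 206, reversed in none and lost, as too close, in 28; this pair is one of the pairs counted for the class.

For a pair of the class that was not counted, the difference at M06-2X/def2-TZVP serves as the estimate at ωB97M-V/def2-TZVP, to within 0.7 kcal/mol eight times out of ten; the ranking is kept in 206 of 234 ranked pairs; a difference changes by 0.3 kcal/mol in the median, a reaction energy on its own shifts by 2.9 kcal/mol: at least twice as much; what is measured is the change of level, not the error of either level.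

Carried over unchanged, this pair's difference would be off by 0.8 kcal/mol, outside the 0.7 kcal/mol allowed; at M06-2X/def2-TZVP as at ωB97M-V/def2-TZVP, the lower reaction energy belongs to the methyl member.

How often such an estimate holds was counted on some computed cases of the class; for further cases it may hold less often.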